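`Fc1[cH:1][c:4](-[c:7]2[c:3]([n:11]c([o:2]2)CCCC(=O)O)-[c:6]2cc(c(Cl)c[cH:5]2)Cl)[c:8](cc1)[F:10]`

We begin with a central five-membered ring that holds O2 and N11, with a benzene ring attached at each of its neighbouring carbons C7 and C3. A difluorophenyl ring hangs from C7 by way of C7-C4, a dichlorophenyl ring hangs from C3 by way of C3-C6, and the carbon between O2 and N11 carries a butanoic acid chain. We draw it here: `Fc1[cH:1][c:4](-[c:7]2[c:3]([n:11]c([o:2]2)CCCC(=O)O)-[c:6]2cc(c(Cl)c[cH:5]2)Cl)[c:8](cc1)[F:10]`. The bond we follow is C7-C4. The motion is the passage of two joined aromatic rings through one plane. Of the four atoms beside the axis, O2 is bare, C3 bears an aryl ring, C1 bears a hydrogen and C8 bears a fluorine. All our numbers have one origin. OrbMol v2 (a neural network potential) gave both geometries and energies.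

The forecaster looked only at the drawing and the motion. The forecaster reasoned that C7-C4 carried partial double-bond character, with the conjugated rings pulling toward flatness, while the dichlorophenyl ring on C3 crowded the space beside that bond. In the flat form H1 on C1 pointed at the dichlorophenyl ring and F10 on C8 sat beside O2, and the forecaster judged the latter contact no hard collision, as the five-membered ring splayed its substituents outward, leaving mainly a lone-pair repulsion. The hydrogen-side contact seemed the more serious of the two yet soft, for the dichlorophenyl ring could turn further out of the plane, show its face to H1 and let H1 meet only its ipso carbon, relieving most of the strain by gearing. The chlorines seemed too remote to matter and the acid chain on the far carbon a spectator. The start was therefore pictured as moderately twisted, more so than an unhindered aryl on a five-membered ring yet well short of perpendicular, as conjugation still paid. Passing through the plane lost no conjugation, the forecaster concluded, leaving a barrier that was just the repulsion between fluorine and oxygen plus the residual strain between hydrogen and aryl, minus the conjugation gained.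

Now we turn to the path the calculation traces, and we read it in order: the start, the transition state, the end. At the transition state C3 faces C1 and O2 faces C8. The angle between the two ring planes moves from about 50° through 15° at the saddle to about 45°. The torsion C3-C7-C4-C8 measures 163° at the transition state. C7-C4 keeps the value 1.46 Å from start to end. We look next at the atoms that pass each other. Where C3 passes C1, the nearest approach is C5···H1 at 2.51 Å, and where O2 passes C8, the nearest approach is O2···F10 at 2.58 Å. A turn about C3-C6 comes with the motion. Before we write down energies, we note the pedigree of the numbers. The potential approximates ωB97M-V in def2-TZVPD. We take the energies in turn. The measure is gas-phase electronic energy, from the starting form, except where stated. The path makes a climb of 4.4 kcal/mol in electronic energy to the saddle point. A single starting conformer lies behind the barrier. Thermal corrections give a free energy barrier of 4.7 kcal/mol at 298 K (low modes after Grimme). The end lies at 0.8 kcal/mol in electronic energy against the start, which counts as level. In free energy at 298 K the end lies at 0.7 kcal/mol against the start. We hold the forecast up against these numbers. For the barrier in electronic energy the guess was 3.0 kcal/mol, 1.4 kcal/mol too low. The forecast of 35° for the twist at the start was about 15° too narrow. One limit stays on the board. Only this passage was computed, not the one that brings C3 past C8.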